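What has to happen in the reaction `F[C:3][F:4].COC(=O)OC(C)(C)[C:6]#[CH:9]>>COC(=O)OC(C)(C)[C:6]1=[CH:9][C@@:3]1(F)[F:4]`, and how high is its barrier?

As drawn, from left to right, this step is an addition of a singlet carbene to an alkyne (a cyclopropene forms).

The bonds to be made are C3-C9 and C3-C6, and both start from the same atom, C3. No bond breaks as drawn. The third change lies in C9-C6: this link is a triple bond on the left of the arrow and a double bond on the right.

The two molecules on the left are these. The smaller one is difluorocarbene. Its carbon, C3, carries two fluorine atoms, one of them labelled F4, and nothing else: as drawn it has two bonds, no hydrogen and no formal charge. The larger one is a terminal alkyne. C9 is the end of the chain and bears one hydrogen. C6 bears no hydrogen and is joined to a carbon that holds two methyl groups and an oxygen atom. That oxygen belongs to a methyl carbonate group: it leads to a carbonyl carbon, which also holds a methoxy group. No atom of the two methyl groups or of the carbonate group carries a label, and none of their bonds stands among those that change. The two ends of the triple bond differ as drawn, one with its hydrogen and the other with this substituted carbon, and C3 becomes bonded to both in the same step. Every atom of the two molecules reappears in the one product.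

What is new in the product is a three-membered ring of carbon atoms with one double bond in it. In that ring C3 bears the two fluorine atoms, C9 its hydrogen, and C6 the substituted carbon with the carbonate group.

Counted from the separated molecules; in this class two molecules meet at the saddle point; all at B3LYP-D3(BJ)/def2-SVP, geometries and harmonic frequencies too, as ideal gases at 298.15 K and 1 atm each. From electronic to Gibbs free energy a barrier adds three changes: zero-point energy, thermal enthalpy, and entropy times minus the temperature. In electronic energy 3.6 kcal/mol, in free energy 15.6 kcal/mol: this reaction's correction comes to +12.0 kcal/mol. Two molecules become one unit at the saddle point, so free motion turns into vibration: the entropy term alone comes to +11.8 kcal/mol. In the 35 reactions counted for this class the median correction is +11.8 kcal/mol, four in five from +10.7 kcal/mol to +12.3 kcal/mol; here it lies inside that range. For a further reaction of the class: its electronic barrier plus 11.8 kcal/mol, margin 1.1 kcal/mol: enough in at least four of five counted reactions. Here: 15.4 kcal/mol by the sum, 15.6 kcal/mol by the calculation: 0.2 kcal/mol apart, inside the margin. B3LYP-D3(BJ)/def2-SVP puts this step's electronic barrier too low: on the same geometries ωB97M-V/def2-TZVP gives 11.3 kcal/mol.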